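`CC[C:8]#[N+:5][CH2-:4].C[C:9]1=[CH:7]C1`

Question: what does putting an ethyl group in place of the hydrogen on C8 do to the barrier of this cycloaddition, and what differs between the two transition states?

In `CC[C:8]#[N+:5][CH2-:4]` an ethyl group sits on C8, and in `[CH:8]#[N+:5][CH2-:4]` a hydrogen sits there. The other partner is `C[C:9]1=[CH:7]C1` in both reactions. C9 and C7 are the two doubly bonded carbons of its three-membered ring, and C9 carries the methyl group. The varied group stands directly on a reacting atom. C8 gains a bond to C9. At the other end of the chain, the methylene end C4 gains a bond to C7. C8-C9 and C4-C7 form, C8-N5 drops from a triple to a double bond, and C9-C7 drops to a single bond. The full reactions are `CC[C:8]#[N+:5][CH2-:4].C[C:9]1=[CH:7]C1>>CC[C:8]1=[N:5][CH2:4][C@H:7]2C[C@@:9]12C` and `[CH:8]#[N+:5][CH2-:4].C[C:9]1=[CH:7]C1>>C[C@@:9]12C[C@@H:7]1[CH2:4][N:5]=[CH:8]2`.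

The forecaster reasoned that the forming C8-C9 bond would bring the ethyl group into contact with a C9 already bearing a methyl group and two ring carbons. The forecaster argued that the ethyl group would stabilise the isolated reactant somewhat and that the transition state would give part of this back. On both counts the forecaster expected the hydrogen member to have the lower barrier with the ethyl member above it by a definite gap.

The level is ωB97M-V/def2-TZVP//B3LYP-D3(BJ)/def2-SVP in the gas phase and the energies are given in electronic energy, unless something else is named; a barrier is counted from the separated molecules. The blind forecast that the hydrogen member would have the lower barrier does not hold: the barrier in electronic energy above the separated molecules at ωB97M-V/def2-TZVP//B3LYP-D3(BJ)/def2-SVP in the gas phase for the ethyl member, 3.5 kcal/mol, is lower than that for the hydrogen member, 4.8 kcal/mol. Concerning the size of the gap, the blind forecast of 2.5 kcal/mol for the gap by which the hydrogen member would lie below the other, both barriers taken in electronic energy above the separated molecules at ωB97M-V/def2-TZVP//B3LYP-D3(BJ)/def2-SVP in the gas phase, came out 3.8 kcal/mol too large. With the ethyl group on C8, the barrier in electronic energy above the separated molecules at ωB97M-V/def2-TZVP//B3LYP-D3(BJ)/def2-SVP in the gas phase of the ethyl member lies 1.3 kcal/mol below that of the hydrogen member.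

Now the transition states. By bond order is meant the Wiberg bond order in the IAO basis, by charge the IAO charge, at B3LYP-D3(BJ)/def2-SVP. The transition state is early in both members.

What happens at C8 itself, the atom that carries the change? Here the charge on C8 at the transition state of the hydrogen member, -0.14 e, is more negative than that at the transition state of the ethyl member, 0.03 e. And at the methylene end of the chain? At that end, the charge on C4 at the transition state of the hydrogen member, -0.23 e, is more positive than that at the transition state of the ethyl member, -0.26 e.

How do the two new bonds compare within each member? C8-C9 and C4-C7 are about equally far along at the transition state of the hydrogen member, and at the transition state of the ethyl member, C8-C9 and C4-C7 are about equally far along. Between the members, the two members are about the same in the share of its change in bond order that C8-C9 has made, the share of its change in bond order that C4-C7 has made, the charge on C9 and the charge on C7, all at the transition state.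

The step closes both new bonds, and the question left is where it ends. For the end of the step, the reaction energy in electronic energy between the separate, relaxed molecules of the two sides at ωB97M-V/def2-TZVP//B3LYP-D3(BJ)/def2-SVP in the gas phase for the ethyl member, -102.7 kcal/mol, is lower than that for the hydrogen member, -100.4 kcal/mol.

Finally, the barrier in electronic energy above the separated molecules at B3LYP-D3(BJ)/def2-SVP in the gas phase for the hydrogen member, 2.6 kcal/mol, is higher than that for the ethyl member, 1.0 kcal/mol.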